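On the board we have the reaction as drawn: `O=C1[C:8]([C@]2([C@@H](CBr)CC[C@H]2O1)OC)=[CH2:9].C1CCC[CH:5]C1>>CO[C@]12[C:8]([CH2:9][CH:5]3CCCCC3)C(O[C@@H]2CC[C@@H]1CBr)=O`. Let us read the labels. C9 is a terminal methylene carbon with two hydrogens, joined by a double bond to C8. C8 carries the carbonyl carbon of the ring ester and also the ring carbon that bears the methoxy group. C5 is the radical carbon of the cyclohexyl radical, with one hydrogen and two ring neighbours.

What happens here is an attack of a carbon radical on the unsubstituted end of an alkene that bears a carbonyl group.

One bond forms, C9-C5, and C9-C8 drops to a single bond. The product as drawn carries its radical centre on C8.

What should we look for from the structures alone? The forecaster reasoned that the new radical at C8 would be tertiary and would gain delocalisation into the ester group, so the step should be clearly exothermic. The forecaster expected charge to flow from an electron-rich radical into an electron-poor alkene, and that this would lower the barrier. An early transition state should follow from both, with a long forming C9-C5 bond. The forecaster judged that the barrier would contain an electronic rise and an added free-energy cost from soft modes stiffening between the partners.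

Now we turn to the transition state. The forming bond shows C9-C5 of length 2.36 Å in the transition state. The forecast of 2.33 Å for C9-C5 proved 0.03 Å too short. For the double bond of the substrate, we set three pictures side by side: a C9-C8 distance of 1.32 Å in the path's first minimum, a C9-C8 distance of 1.35 Å at the transition state and a C9-C8 distance of 1.48 Å at the path's end.

How high is the climb? For the energies, numbers mean gas-phase free energy (low modes after Grimme, 298 K, 1 atm), counted from the complex of the two partners. The origin of both energies and geometries is OrbMol v2 (a neural network potential). The computation shows a barrier of 4.0 kcal/mol. The blind guess of 7.5 kcal/mol for the barrier lay 3.5 kcal/mol too high. For the whole step we have a reaction energy of -24.3 kcal/mol, from one end of the path to the other. A single arrangement and conformer of the partners was followed, and a lower one may exist. The potential imitates ωB97M-V/def2-TZVPD.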